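Bonds to make and break in `C[c:6]1[n:1][n:10][cH:4][n:3][n:8]1.C[C:5](C(F)(F)F)=[CH2:9]>>C[C@:6]12[N:1]=[N:10][C@H:4]([N:3]=[N:8]1)[CH2:9][C@:5]2(C)C(F)(F)F`: C6-C5 and C4-C9 form, and nothing in the drawing comes apart completely. As drawn, from left to right, this step is a Diels-Alder reaction of an azine with an alkene.

Now the account, atom by atom, for when I come back to this. The azine `C[c:6]1[n:1][n:10][cH:4][n:3][n:8]1` is a six-membered ring of four nitrogens and two carbons, walked in the order C6, N1, N10, C4, N3, N8. The two carbons stand opposite each other in that ring, with a pair of nitrogens between them on either side: C6 lies between N1 and N8, and C4 lies between N10 and N3. C6 carries a methyl group. C4 carries a hydrogen. So the two reacting carbons of the ring differ by that one methyl group. The alkene `[CH2:9]=[C:5](C)C(F)(F)F` has C5 and C9 as its double-bonded carbons. C5 carries a methyl group and a trifluoromethyl group and has no hydrogen. C9 is a bare methylene end. The pairing as drawn: methyl-bearing C6 goes to C5, with its two groups, and hydrogen-bearing C4 goes to the methylene end C9.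

What the new connections do to the other bonds: C5-C9 drops to a single bond. In the ring, C6-N1, C6-N8, N3-C4 and N10-C4 each drop to a single bond, while N1-N10 and N8-N3 each rise to a double bond. All six ring atoms stay connected, and both nitrogen pairs remain in the product.

The product `C[C@:5]1(C(F)(F)F)[CH2:9][C@H:4]2[N:3]=[N:8][C@:6]1(C)[N:1]=[N:10]2` is a bicyclic molecule with C6 and C4 as its bridgeheads. Three two-atom bridges join them: N1 and N10, N8 and N3, C5 and C9. C6 now has four bonds to heavy atoms: the methyl carbon, N1, N8 and C5. C5 has four as well: C6, C9, the methyl carbon and the trifluoromethyl carbon. So C6 and C5 are neighbouring carbons that carry no hydrogen, C4 keeps its hydrogen, and C9 keeps its two.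

A bond's progress is the share made of its change in Wiberg bond order from end to end of the path; the energies, electronic, in the gas phase, at B3LYP-D3(BJ)/def2-SVP, count from the complex of the two partners. The barrier comes to 21.5 kcal/mol, the reaction energy to -11.2 kcal/mol. At the saddle point C6-C5 measures 2.35 Å (bond order 0.29) and C4-C9 measures 2.01 Å (bond order 0.44). There the two forming bonds have come 39% of their way on the mean; in its class, 210 steps computed alike, the median is 42% and eight of ten lie between 39% and 44%: this step lies at the lower edge of that span, within a point of its end. Up to a reaction energy of -7.0 kcal/mol, their median, these steps make up the more downhill half, with saddle points at a median of 41%; the other half at 43%: in this class the bonds have come less far at the saddle points of the more downhill steps; this step is of the more downhill half. Three classes, computed alike and ordered by their median reaction energies, each with that median and, behind it, the median of how far the bonds have come at its saddle points: a Diels-Alder reaction, 3,848 steps: -34.9 kcal/mol, 35%; a [2+2] cycloaddition of two ketenes to a cyclobutane-1,3-dione, 68 steps: -27.8 kcal/mol, 39%; this step's class, 210 steps: -7.0 kcal/mol, 42%. On a next step of this step's class allow for 3 points to either side of the class's median: eight of ten or more of its steps lie within that; less far the more downhill that next step is. At the more reliable ωB97M-V/def2-TZVP the median reaction energy for this step's class would be about -13 kcal/mol in place of -7.0 kcal/mol.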